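`C=CC[C@H]1C[C@H:1]2[N:7]=[N:8][C@:5]1(C)[N:4]=[N:3]2`

A: Start at the two bridgeheads. C5 carries a methyl group and C1 carries a hydrogen. The ring carbon beside C5 bears an allyl group, and the ring carbon beside C1 is a methylene.

B: And what links the bridgeheads?

A: Three bridges. One is the two-carbon bridge, running from C1 through the methylene to the allyl-bearing carbon and on to C5. The second is an azo bridge of N3 and N4, and the third is an azo bridge of N7 and N8. N4 and N8 sit on C5, while N3 and N7 sit on C1.

B: Write the step out.

A: The step as drawn runs `C=CC[C@H]1C[C@H:1]2[N:7]=[N:8][C@:5]1(C)[N:4]=[N:3]2>>C=CC[C@H]1C[CH:1]=[N:7][N:8]=[C:5]1C.[N:3]#[N:4]`. As drawn, from left to right, this step is a retro-Diels-Alder loss of dinitrogen from the bicyclic adduct of an azine and an alkene.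

B: Which bonds change in the drawing?

A: C5-N4 and N3-C1 break, and N3 leaves with N4 as dinitrogen. N4-N3 becomes the triple bond of that molecule. C5-N8 and C1-N7 each rise to a double bond, and N7-N8 drops to a single bond. The ring left behind has six atoms, four carbons and two nitrogens.

B: Does anything happen at the allyl group?

A: In the drawing it stays as it is, and its double bond appears on both sides. C1 keeps its hydrogen and C5 keeps its methyl group.

B: So the two bridgeheads differ. What can one expect from the structures alone?

A: One forecast was made blind, from the structures alone. The forecaster reasoned that the formation of dinitrogen and the opening of the cage would drive the step strongly, so the transition state should come early. The nitrogen pair should still stand close to the carbons at that point. The forecaster argued that the methyl group should stabilize developing electron deficiency or radical character on C5, so C5-N4 should change before N3-C1. The forecaster judged the allyl group too remote to offset that.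

B: And the course of the path, and its height?

A: The forecaster pictured a single stage with one transition state and no intermediate. It reasoned that the barrier should lie below simple carbon-carbon bond homolysis and above a trivial rearrangement.

B: Then to the calculation. In what terms do we read it?

A: Energies are given in electronic energy at B3LYP-D3(BJ)/def2-SVP in the gas phase, unless something else is named, and a barrier is counted from the minimum at the reactant end of the path. For the bonds, by bond order is meant the Wiberg bond order in the IAO basis.

B: What do we watch along the path?

A: The two bonds to the departing nitrogen pair, C5-N4 and N3-C1. Take a point on the climb. At 25% of the stretch of the path in which the bonds change the electronic energy at B3LYP-D3(BJ)/def2-SVP in the gas phase is 9.1 kcal/mol above the minimum at the reactant end of the path, with C5-N4 at 1.79 Å (bond order 0.61), N3-C1 at 1.76 Å (0.64).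

B: Where does the saddle point lie?

A: The transition state lies at 30% of the stretch of the path in which the bonds change.

B: And what do the two bonds look like there?

A: At 30% of the stretch of the path in which the bonds change the electronic energy at B3LYP-D3(BJ)/def2-SVP in the gas phase is 9.3 kcal/mol above the minimum at the reactant end of the path, with C5-N4 at 1.83 Å (bond order 0.55), N3-C1 at 1.80 Å (0.57). At the transition state, C5-N4 and N3-C1 are about equally far along. The blind forecast that the transition state would be early does not hold: judged by how far the bond changes have come, the transition state is central.

B: How high is that saddle point?

A: The climb comes out as a barrier in electronic energy above the minimum at the reactant end of the path at B3LYP-D3(BJ)/def2-SVP in the gas phase that comes to 9.3 kcal/mol. The calculation also gives a barrier in electronic energy above the minimum at the reactant end of the path at ωB97M-V/def2-TZVP//B3LYP-D3(BJ)/def2-SVP in the gas phase that comes to 12.1 kcal/mol. The blind forecast of 27.0 kcal/mol for the barrier in electronic energy above the minimum at the reactant end of the path at B3LYP-D3(BJ)/def2-SVP in the gas phase lies 17.7 kcal/mol over the calculated value.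

B: Now the sequence of the two breaking bonds.

A: The blind forecast that C5-N4 would change before N3-C1 along the path does not hold: along the path C5-N4 and N3-C1 change together. C5-N4 reaches half of its change at 34% of the stretch of the path in which the bonds change, and N3-C1 reaches half of its change at 35% of that stretch.

B: And the shape of the path as a whole?

A: The blind forecast that the path would run in one stage holds: along the path the bonds change in one stage.

B: What do the two bonds look like at the last point we follow?

A: Look at them once more. At 100% of the stretch of the path in which the bonds change the electronic energy at B3LYP-D3(BJ)/def2-SVP in the gas phase is 20.1 kcal/mol below the minimum at the reactant end of the path, with C5-N4 at 2.43 Å (bond order 0.05), N3-C1 at 2.51 Å (0.05). The point at 100% of that stretch is not the path's end: its energy stands 14.7 kcal/mol above the minimum at the product end of the path. The step has a reaction energy of -34.8 kcal/mol in electronic energy between the minima at the two ends of the path at B3LYP-D3(BJ)/def2-SVP in the gas phase.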